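What do the frontier orbitals of these two molecules offer? Partner A is `[CH:5]#[N+:7][N-:9]c1ccccc1`, which bears C5, N7 and N9, and partner B is `[CH2:2]=[N:3]CC#N`, which bears C2 and N3. The calculation places the HOMO of partner A at -5.9 eV at B3LYP-D3(BJ)/def2-SVP and the LUMO of partner A at -1.5 eV at B3LYP-D3(BJ)/def2-SVP. Its counterpart shows the HOMO of partner B at -7.7 eV at B3LYP-D3(BJ)/def2-SVP and the LUMO of partner B at -0.9 eV at B3LYP-D3(BJ)/def2-SVP. Which pairing of a filled with an empty orbital is the narrower one? The gap from the HOMO of partner B to the LUMO of partner A at B3LYP-D3(BJ)/def2-SVP, 6.2 eV, is larger than the gap from the HOMO of partner A to the LUMO of partner B at B3LYP-D3(BJ)/def2-SVP, 5.0 eV.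

Now the bonds. What must change in the drawn structures? As drawn, the step is `c1ccc([N-:9][N+:7]#[CH:5])cc1.N#CC[N:3]=[CH2:2]>>N#CC[N:3]1[CH:5]=[N:7][N:9](c2ccccc2)[CH2:2]1`. As drawn, from left to right, this step is a 1,3-dipolar cycloaddition of a nitrile imine to an imine. On the left, C5 carries one hydrogen and a triple bond to N7. N9 carries the phenyl ring and the formal negative charge, and N7 the formal positive charge. In the other molecule, N3 is doubly bonded to the methylene end C2 and carries the cyanomethyl group. Two bonds form, C5-N3 and N9-C2, and a ring of five atoms closes through N3, C5, N7, N9 and C2. N3-C2 drops to a single bond, and C5-N7 is drawn triple on the left and double on the right. How long are the new bonds at the saddle point, and does one of them change ahead of the other?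

The optimised saddle point, with a single imaginary frequency of 316i cm-1, has 2.15 Å for C5-N3 and 2.42 Å for N9-C2 at the transition state. How is the motion across it shared out? Of the stretching of the two forming bonds in the imaginary mode, C5-N3 makes up 89%. How far has each bond travelled? By bond order is meant the Wiberg bond order in the IAO basis, at B3LYP-D3(BJ)/def2-SVP. The forming bonds appear as C5-N3 with a bond order of 0.27 at the transition state and N9-C2 with a bond order of 0.19. Among the bonds present from the start, the calculation has C5-N7 with a bond order of 2.09, N3-C2 with a bond order of 1.74 and N7-N9 with a bond order of 1.42. Where between the two ends does this point lie? On average the two forming bonds stand at 22% of their change in bond order, and this is an early transition state. And the sequence? Along the path C5-N3 changes before N9-C2. Does the path pause anywhere along the way? The path runs in two stages through a single transition state, with no minimum between them.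

Height comes in only now, and it needs a convention: energies are given in electronic energy at ωB97X-D/def2-SVP//B3LYP-D3(BJ)/def2-SVP in the gas phase, unless something else is named, and a barrier is counted from the complex of the two partners. How high is the pass? The calculation arrives at a barrier in electronic energy above the complex of the two partners at ωB97X-D/def2-SVP//B3LYP-D3(BJ)/def2-SVP in the gas phase that comes to 11.6 kcal/mol. What does each molecule pay to reach this shape? It takes 11.0 kcal/mol of electronic energy to distort partner A into its transition-state shape at B3LYP-D3(BJ)/def2-SVP in the gas phase. Partner B needs 3.4 kcal/mol of electronic energy to distort partner B into its transition-state shape at B3LYP-D3(BJ)/def2-SVP in the gas phase. Opposite these costs stands an electronic interaction energy of -13.3 kcal/mol between the two distorted partners at the transition state at B3LYP-D3(BJ)/def2-SVP in the gas phase. Where does the step end? The path closes with a reaction energy in electronic energy between the minima at the two ends of the path at ωB97X-D/def2-SVP//B3LYP-D3(BJ)/def2-SVP in the gas phase that comes to -62.1 kcal/mol. On the same geometries the more reliable ωB97M-V/def2-TZVP gives this step a reaction energy of -56.3 kcal/mol.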